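Let us start with the drawings and read off who sits where. In the ring partner `C[Si](C)(C)[c:8]1c(=O)o[cH:9][cH:1][cH:4]1`, C8 carries the trimethylsilyl group and stands next to the ring carbonyl carbon. At the other end of the carbon chain, C9 carries a hydrogen and is bonded to the ring oxygen. In the small partner `Br[C:3]#[CH:5]`, C3 bears the bromine and C5 bears a hydrogen. Here is the whole step as drawn: `C[Si](C)(C)[c:8]1c(=O)o[cH:9][cH:1][cH:4]1.Br[C:3]#[CH:5]>>C[Si](C)(C)[C@@:8]12C(=O)O[C@@H:9]([CH:1]=[CH:4]1)[C:3](Br)=[CH:5]2`.

As drawn, from left to right, this step is a Diels-Alder reaction of a 2-pyrone with an alkyne.

Two bonds form, C8-C5 and C9-C3. In the drawn product, a double bond joins C1 and C4, and another joins C3 and C5.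

What would you foresee from these drawings alone? The forecaster reasoned that the ring oxygen should donate into C9 and that bromine should make C3 the electrophilic alkyne carbon, but mistook C9 for the nucleophilic end of the diene: the oxygen's donation enriches C1 and C8 instead. The forecaster expected that supposed match to pull C9 and C3 together first. The silyl group and the neighbouring carbonyl should hold C8 back, and C8-C5 should close after C9-C3 on the same slope. The forecaster pictured a path in one stage with no intermediate. The forecaster argued that the pyrone should be a reluctant diene and that a bromoalkyne lacking a strong acceptor should be weakly activated. The forecaster inferred a barrier height from that reluctance. The forecaster reasoned that the bicyclic product should give a reduced reaction energy and that the transition state should therefore be central.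

Now walk along the path with me. For all that comes next, the level is B3LYP-D3(BJ)/def2-SVP in the gas phase and the energies are given in electronic energy, unless something else is named; a barrier is counted from the complex of the two partners. One more convention for you: the charges are IAO charges and the bond orders are of Wiberg's kind, in the IAO basis.

How long are C8-C5 and C9-C3 near the start of the stretch in which the bonds change? 3% into the stretch of the path in which the bonds change, the electronic energy at B3LYP-D3(BJ)/def2-SVP in the gas phase stands at 15.4 kcal/mol above the complex of the two partners; C8-C5 is 2.63 Å long (bond order 0.06), C9-C3 is 2.63 Å long (0.06).

Where does the transition state lie? The transition state lies at 38% of the stretch of the path in which the bonds change. The blind forecast that the transition state would be central does not hold: judged by how far the bond changes have come at the transition state, 32% on average (under 40% early, over 60% late), the transition state is early; the per cent of the stretch says where it lies on the way, which is another measure.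

How high is the barrier? The calculation gives a barrier in electronic energy above the complex of the two partners at ωB97M-V/def2-TZVP//B3LYP-D3(BJ)/def2-SVP in the gas phase that comes to 28.7 kcal/mol. The path itself has a barrier in electronic energy above the complex of the two partners at B3LYP-D3(BJ)/def2-SVP in the gas phase that comes to 25.6 kcal/mol. The blind forecast of 26.0 kcal/mol for the barrier in electronic energy above the complex of the two partners at B3LYP-D3(BJ)/def2-SVP in the gas phase lies 0.4 kcal/mol over the calculated value and counts as a hit.

Do C8-C5 and C9-C3 change together or one after the other? C8-C5 is half changed at 54% of the stretch of the path in which the bonds change, and C9-C3 is half changed at 47% of that stretch. The blind forecast that C9-C3 would change before C8-C5 along the path has the numbers leaning in its favour: they put C9-C3 ahead, though not by enough on every measure for a firm call. Regarding the course of the path as a whole, the forecast that the path would run in one stage holds: along the path the bonds change in one stage.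

Now return to C8-C5 and C9-C3 on the far side of the barrier: 73% into the stretch of the path in which the bonds change, the electronic energy at B3LYP-D3(BJ)/def2-SVP in the gas phase stands at 3.3 kcal/mol above the complex of the two partners; C8-C5 is 2.06 Å long (bond order 0.68), C9-C3 is 1.72 Å long (0.85).

The point at 73% of that stretch is not the path's end: its energy stands 36.0 kcal/mol above the minimum at the product end of the path. Overall the step has a reaction energy of -32.7 kcal/mol in electronic energy between the minima at the two ends of the path at B3LYP-D3(BJ)/def2-SVP in the gas phase.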